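I start with the drawing: `[C:7](=[O:4])([O:3][C:6]([CH3:2])(C)C)N(CCO)C(/C=C/c1ccc(O)cc1)=C\C(/C=C/c1ccc(cc1)O)=O>>[C:6](C)(C)=[CH2:2].c1c(ccc(c1)O)/C=C/C(N(CCO)[C:7]([OH:4])=[O:3])=C/C(/C=C/c1ccc(cc1)O)=O`. I read the left side. C6 carries two methyl groups and C2, and it is bonded to O3. C2 is a methyl carbon too, and H2 is one of its hydrogens. O3 joins C6 to C7. C7 carries O4 as its carbonyl oxygen and also a nitrogen. That nitrogen bears a hydroxyethyl chain and a long unsaturated chain with two hydroxyphenyl rings. On the right stand `CC(=C)C` and `c1c(/C=C/C(=C/C(=O)/C=C/c2ccc(O)cc2)N(CCO)C(=O)O)ccc(c1)O`.

In kind, the step is a loss of isobutene from a tert-butyl carbamate.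

Now I list the changes. C6-O3 breaks. C2-H2 breaks. O4-H2 forms. C6-C2 becomes a double bond. O3-C7 becomes double. C7-O4 becomes single. H2 has to leave C2 and bond to O4, a heavy atom that is not its neighbour in the drawing.

I want lengths to measure against. The calculation finds C6-O3 of length 1.46 Å at the start of the path and a C2-H2 distance of 1.09 Å at the path's start. How long are the three bonds at the transition state? The optimised structure has O4-H2 measuring 1.37 Å and C6-O3 at 2.14 Å and C2-H2 at 1.27 Å in the transition structure. Against that stands an O4-H2 distance of 0.98 Å at the end of the path.

How much of each bond is there at the transition state? I need a measure, and the bond orders are Wiberg's, by GFN2-xTB. The three bonds that form or break carry a bond order of 0.30 for O4-H2 in the transition structure and a bond order of 0.22 for C6-O3. Beside them stands a bond order of 0.52 for C2-H2. What about the remaining three bonds on my list? They show a bond order of 1.34 for C7-O4, a bond order of 1.43 for O3-C7 and a bond order of 1.37 for C6-C2.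

I turn to the energy now: gas-phase electronic energy is meant, counted from the minimum on the reactant side.

The source of the energies and coordinates is OrbMol v2, a neural network potential. The potential was built to copy ωB97M-V with def2-TZVPD. A small network taught on like steps at the potential's target DFT level adjusted the electronic energies and left the geometries unchanged.

What is the barrier? The climb comes out as an activation barrier of 42.1 kcal/mol. Where does the step end? The step comes with a reaction energy of 12.6 kcal/mol from the first minimum to the last, the products lying together as one complex. The barrier rests on a single starting conformer. Zero-point energy is left out of the electronic energies, and a hydrogen moves in this step.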